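The bonds to watch stand in `CCC/[C:9](=[CH:6]/[CH:7]=[N:8]/C)[O:4][C:2](C)=O>>CCC[C:9](/[CH:6]=[CH:7]\[N:8](C)[C:2](C)=O)=[O:4]`. N8-C2 forms. O4-C2 breaks. As drawn, from left to right, this step is a 1,5-shift of an acyl group from oxygen to nitrogen. On the left stands a single open-chain molecule, an enol acetate built into the same chain as an imine. C9 is doubly bonded to C6, C6 is singly bonded to C7, and C7 is doubly bonded to N8. C6 and C7 carry one hydrogen each. C9 also bears a propyl chain and the ester oxygen O4, and O4 links it to the acetyl carbon C2. C2 has a methyl group and a carbonyl oxygen of its own. N8 carries a methyl group as its one substituent besides the chain. On the right stands another open-chain molecule, with a ketone at C9 and an amide at N8, linked through C6 and C7. O4 is the ketone oxygen there, and N8 has three carbon neighbours: C2, C7 and its methyl group. Neither side carries a formal charge. C9-O4 rises to a double bond, and C7-C6 rises to a double bond. N8-C7 drops to a single bond, and C6-C9 drops to a single bond.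

All energies are electronic energies in the gas phase; the two levels differ in how the energy is computed, not in the structures: the geometries are those of B3LYP-D3(BJ)/def2-SVP; each reaction energy is taken between the reactant and the product, each at its lowest located minimum. The reaction energy of this step is -11.5 kcal/mol at B3LYP-D3(BJ)/def2-SVP, -9.5 kcal/mol at B3LYP-D3(BJ)/def2-TZVP, a shift of +2.0 kcal/mol. For this class (156 counted steps), the same change of level shifts the reaction energy by +1.5 kcal/mol in the median, by +0.6 kcal/mol to +2.4 kcal/mol in eight of ten; among those counted, this step lies inside that span. For a further step of this class, the estimate of the reaction energy at B3LYP-D3(BJ)/def2-TZVP is the value at B3LYP-D3(BJ)/def2-SVP plus 1.5 kcal/mol, usually to within 0.9 kcal/mol (how far that span reaches from its median); what the margin covers is the shift's spread among the counted steps, not the error of either level. This step by the rule: -11.5 kcal/mol plus 1.5 kcal/mol comes to -10.0 kcal/mol, where B3LYP-D3(BJ)/def2-TZVP gives -9.5 kcal/mol, a gap of 0.5 kcal/mol, inside the margin.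

How often such an estimate holds was counted on some computed cases of the class; for further cases it may hold less often.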